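What do these two molecules become, and which bonds does that take?

Start with the drawing, `CC(=O)[C:8]#[N+:3][O-:1].CCOC(=O)[C:4]#[CH:9]>>CCOC(=O)[c:4]1[o:1][n:3][c:8](C(C)=O)[cH:9]1`, and with what sits at the reacting atoms. C8 carries an acetyl group, C4 carries an ethyl ester group, and C9 carries a single hydrogen. The step drawn here, read from left to right, is a 1,3-dipolar cycloaddition of a nitrile oxide to an alkyne.

The left side holds two separate molecules. The first, `CC(=O)[C:8]#[N+:3][O-:1]`, has the chain C8, N3, O1: C8 is triple-bonded to N3, N3 bears a formal plus charge, and O1, singly bonded to N3, bears a formal minus charge. The second, `[CH:9]#[C:4]C(=O)OCC`, is an ethyl ester with a triple bond between C4 and C9. The right side holds one molecule, `CCOC(=O)[c:4]1[cH:9][c:8](C(C)=O)[n:3][o:1]1`, with a five-membered ring made of O1, N3, C8, C9 and C4. Two bonds are new. C8-C9 forms between the carbon of the nitrile oxide and the alkyne carbon with the hydrogen, and O1-C4 forms between the oxygen and the alkyne carbon with the ester group. No bond breaks. Write the ring with alternating bonds: C8-N3 drops to a double bond, and C9-C4 drops to a double bond. Neither N3 nor O1 bears a formal charge in the ring.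

Electronic energies in the gas phase are used throughout; one set of geometries, optimised at B3LYP-D3(BJ)/def2-SVP, serves both levels; each reaction energy is taken between the separate, relaxed molecules of the two sides. For this step the calculation gives a reaction energy of -86.9 kcal/mol at B3LYP-D3(BJ)/def2-SVP and of -90.9 kcal/mol at ωB97M-V/def2-TZVP, a shift of -4.0 kcal/mol. Within the class, over 231 counted steps, the median shift is -3.5 kcal/mol and eight of ten fall between -4.5 kcal/mol and -2.6 kcal/mol; this step is among those counted and lies inside that span. Given a further step of the class, its reaction energy at B3LYP-D3(BJ)/def2-SVP less 3.5 kcal/mol stands for the one at ωB97M-V/def2-TZVP; the margin is 1.0 kcal/mol (how far the span above reaches from its median); the margin is on the shift between the two levels alone, not on how accurate either level is. This step by the rule: -86.9 kcal/mol less 3.5 kcal/mol comes to -90.4 kcal/mol; at ωB97M-V/def2-TZVP the calculation gives -90.9 kcal/mol, 0.5 kcal/mol away, inside the margin.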